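The bonds at stake stand in `C1C[C@@H:4]([N:6]=[N+:2]=[N-:3])[C:1](C2CC2)=[CH:9]C1>>C1C[CH:4]=[C:1](C2CC2)[C@@H:9]([N:3]=[N+:2]=[N-:6])C1`. N3-C9 forms. N6-C4 breaks. The step drawn here, read from left to right, is a [3,3]-sigmatropic shift of an allylic azide (Winstein rearrangement). The two sides of this step are mirror images of one molecule, which a drawing without stereo marks does not show: the step is degenerate. The reactant is a six-membered carbon ring with one double bond, C1-C9. C4 is the ring carbon next to C1; it carries one hydrogen and the azide group, bound through N6. Along that group the nitrogens run N6, N2, N3, with the formal positive charge on N2 in the middle and the formal negative charge on N3 at the free end. C1 has no hydrogen; it stands between the reacting carbons C4 and C9, and its third substituent is a cyclopropyl group. C9 carries one hydrogen, and a ring methylene completes its bonds; C4 also has a ring methylene as a neighbour. In the product the azide group is bound to C9 through N3, and N6 is the free end with the formal negative charge. C4-C1 rises to a double bond and C1-C9 drops to a single bond. Every structure stays as optimised in the gas phase; a solvent model changes the energy alone; barriers are told in electronic energy, at B3LYP-D3(BJ)/def2-SVP; as its zero a barrier has the reactant at its lowest located minimum. This step's barrier stands at 23.9 kcal/mol in the gas phase and at 21.6 kcal/mol in a conductor-like polarizable continuum model of acetonitrile: a change of -2.3 kcal/mol. Across the 140 steps counted in this class, this change of medium moves the barrier by -1.7 kcal/mol in the median; -2.6 kcal/mol to -0.7 kcal/mol covers eight of ten steps; this step, itself not counted, lies within that span; like most steps that carry a note of their own, this step was left out of the count. Turning to a further step of this class, its barrier in the gas phase less 1.7 kcal/mol stands for the one in the conductor-like model of acetonitrile, plus or minus 1.0 kcal/mol, the farthest that the span runs from its median; that margin is on the change of medium alone; at 1.0 kcal/mol the margin is over half of the median's 1.7 kcal/mol: the rule says which way the barrier shifts rather than how far. Carried out on this step, the rule gives 23.9 kcal/mol less 1.7 kcal/mol, that is 22.2 kcal/mol; computed in the conductor-like model of acetonitrile, the barrier is 21.6 kcal/mol; the gap, 0.6 kcal/mol, lies inside the margin; with nothing taken off the gap would be 2.3 kcal/mol.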